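Here is the reaction as drawn, and your eyes go straight to the groups on the reacting atoms: `CC(=O)/[CH:2]=[N+:6](\C)[CH2-:9].N#CC[CH:8]=[CH2:5]>>CC(=O)[C@H:2]1[N:6](C)[CH2:9][C@H:8](CC#N)[CH2:5]1`. The step drawn here, read from left to right, is a 1,3-dipolar cycloaddition of an azomethine ylide to an alkene. What sits on the dipole, `[CH2-:9]/[N+:6](C)=[CH:2]/C(C)=O`? C2 carries an acetyl group and one hydrogen, and it is double-bonded to N6. N6 has a methyl group and the formal plus charge, and its other neighbour, C9, is a methylene end with the formal minus charge. And the alkene, `[CH2:5]=[CH:8]CC#N`? C5 is its methylene end, while C8 holds one hydrogen and a cyanomethyl group. Now turn to the product side, `CC(=O)[C@@H:2]1[CH2:5][C@@H:8](CC#N)[CH2:9][N:6]1C`. Which bonds are new? C2-C5 forms, joining the acetyl-bearing carbon to the methylene end of the alkene, and C9-C8 forms, joining the methylene end of the dipole to the carbon with the cyanomethyl group. What is gone? C5-C8 drops to a single bond, and the carbon-nitrogen double bond at N6 is a single bond in the product as well. The product carries neither formal charge. Its ring has five atoms, one of them nitrogen. C2 and C8 are each drawn with a defined configuration. Each reaction energy is taken between the separate, relaxed molecules of the two sides; the comparison is of electronic energies in the gas phase; both levels are run on one set of geometries, from B3LYP-D3(BJ)/def2-SVP. This step's reaction energy is -56.2 kcal/mol at M06-2X/def2-TZVP and -61.1 kcal/mol at ωB97M-V/def2-TZVP; that is a shift of -4.9 kcal/mol. Within the class, over 449 counted steps, the shift has a median of -4.5 kcal/mol, eight of ten from -5.3 kcal/mol to -3.6 kcal/mol; this step is among those counted and lies inside that span. For a further step in this class, take 4.5 kcal/mol off its reaction energy at M06-2X/def2-TZVP to estimate the one at ωB97M-V/def2-TZVP, give or take 0.9 kcal/mol, that span's farthest reach from its median; that margin is on the change of level alone. On this step: -56.2 kcal/mol less 4.5 kcal/mol gives -60.7 kcal/mol; the calculation at ωB97M-V/def2-TZVP has -61.1 kcal/mol, a gap of 0.4 kcal/mol, inside the margin.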